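Notes to self on the carbamoyl shift. What the forecaster could see: the two drawn structures, the list of bonds that change, the level and the medium. What it could not see: any number from the calculation. The reactant is `[H]/N=[C:1]([C:2](N)=O)\[C:9](N)=[CH:3]/N` and the product is `N=[C:1]=[C:9](N)[CH:3](N)[C:2](N)=O`. Reading the drawings: C2 is the carbon of the amide group, and in the reactant it hangs on the imine carbon C1. In the product it hangs on C3, which carries an amino group and a hydrogen. C2-C1 breaks and C2-C3 forms. C9 links C1 and C3, so the reacting atoms C1, C2, C3 and C9 close a ring of four atoms at the saddle point.

Now the forecast. The forecaster reasoned that a thermal shift of a carbon group across a three-atom frame should be hard, because the migrating carbon would overlap poorly with both ends. It thought the amide group could take on negative character while the amino-bearing frame would carry the positive counterpart. The forecaster argued that the amino groups on C9 and C3 and the imine nitrogen would stabilise that positive charge, so that the barrier should come down from the usual range for such shifts. It pictured C2 bridging both termini through two stretched partial bonds, and it expected the forming one to be the longer of the two. The forecaster judged that the product would be the poorer in stabilisation, which it thought would push the saddle point toward the product side. With both partial bonds expected to be alike in length, the forecaster concluded that the saddle point would be central.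

On to the calculation, geometry to begin with. For reference, the optimised structures have C2-C1 at 1.54 Å at the reactant end of the path and C2-C3 at 1.55 Å at the product end of the path. At the saddle point the new bond appears as C2-C3 at 1.79 Å at the transition state. The forecast of 2.20 Å for C2-C3 came out 0.41 Å too long. The bond to the imine carbon shows up as C2-C1 at 1.82 Å. For this second distance, the forecast of 2.10 Å for C2-C1 came out 0.28 Å too long.

Next question: how far have the two bonds come? A convention is needed here: by bond order is meant the Wiberg bond order in the IAO basis, by charge the IAO charge, at B3LYP-D3(BJ)/def2-SVP. In those terms, C2-C3 has made 66% of its change in bond order at the transition state, and C2-C1 has made 44% of its change in bond order. On average the two forming and breaking bonds stand at 55% of their change in bond order. As to where the saddle point lies, the blind forecast that the transition state would be central holds: the transition state is central.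

Finally the energies. The convention: the level is ωB97M-V/def2-TZVP//B3LYP-D3(BJ)/def2-SVP in the gas phase and the energies are given in electronic energy, unless something else is named; a barrier is counted from the minimum at the reactant end of the path. The step itself comes with a 21.8 kcal/mol reaction energy in electronic energy between the minima at the two ends of the path at ωB97M-V/def2-TZVP//B3LYP-D3(BJ)/def2-SVP in the gas phase. The climb to the saddle point is a barrier in electronic energy above the minimum at the reactant end of the path at ωB97M-V/def2-TZVP//B3LYP-D3(BJ)/def2-SVP in the gas phase that comes to 88.4 kcal/mol. On the height of that climb, the blind forecast of 42.0 kcal/mol for the barrier in electronic energy above the minimum at the reactant end of the path at ωB97M-V/def2-TZVP//B3LYP-D3(BJ)/def2-SVP in the gas phase came out 46.4 kcal/mol too low.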